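The bonds that have to break in `c1ccc([C:6]2=[C:4](c3ccncc3)[C:5](=[O:9])[C:3](=[O:8])[O:10]2)cc1>>[O+:8]#[C-:3].c1ccc([C:6](=[O:10])[C:4](c2ccncc2)=[C:5]=[O:9])cc1` are O10-C3 and C3-C5, and no new bond between two atoms is drawn. The reactant is a five-membered ring of four carbons and one oxygen, with a phenyl group and a pyridine ring on its carbon-carbon double bond. The phenyl group stands on C6 and the pyridine ring on C4. C3 departs with O8 as carbon monoxide, while O10 stays on C6 and O9 on C5. In the drawn product O10-C6 rises to a double bond, C5-C4 rises to a double bond, C3-O8 rises to a triple bond, and C4-C6 drops to a single bond. As drawn, from left to right, this step is a loss of carbon monoxide from a furan-2,3-dione to an alpha-oxoketene.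

How high is the barrier to this change, and what exactly does the word barrier name? How far does the figure move from one kind of energy to the next, and how far when the geometries stay and the method changes?

Unless something else is named, an energy here is an electronic energy at ωB97M-V/def2-TZVP on geometries from B3LYP-D3(BJ)/def2-SVP in the gas phase, and a barrier is counted from the reactant at its lowest located minimum. For that convention the calculation finds a 31.1 kcal/mol barrier in electronic energy above the reactant at its lowest located minimum at ωB97M-V/def2-TZVP//B3LYP-D3(BJ)/def2-SVP in the gas phase. This is the bare electronic figure, and the ladder of energy kinds begins from it. With zero-point energy included, the step has a 28.1 kcal/mol barrier in electronic energy with zero-point energy above the reactant at its lowest located minimum at ωB97M-V/def2-TZVP//B3LYP-D3(BJ)/def2-SVP in the gas phase. The enthalpy of activation is the enthalpy difference between the saddle point and the reactant, with zero-point and thermal terms included. The computed value is a 28.9 kcal/mol barrier in enthalpy above the reactant at its lowest located minimum at ωB97M-V/def2-TZVP//B3LYP-D3(BJ)/def2-SVP in the gas phase. Harmonic free energy brings a 26.9 kcal/mol barrier in free energy (harmonic, 1 atm) above the reactant at its lowest located minimum at ωB97M-V/def2-TZVP//B3LYP-D3(BJ)/def2-SVP in the gas phase. Treating the low modes after Grimme leads to a 27.3 kcal/mol barrier in free energy (low modes after Grimme, 1 atm) above the reactant at its lowest located minimum at ωB97M-V/def2-TZVP//B3LYP-D3(BJ)/def2-SVP in the gas phase. The other standard state gives a 26.9 kcal/mol barrier in free energy (harmonic, 1 M) above the reactant at its lowest located minimum at ωB97M-V/def2-TZVP//B3LYP-D3(BJ)/def2-SVP in the gas phase and a 27.3 kcal/mol barrier in free energy (low modes after Grimme, 1 M) above the reactant at its lowest located minimum at ωB97M-V/def2-TZVP//B3LYP-D3(BJ)/def2-SVP in the gas phase.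

Now the geometries stay as they are and the method alone changes. Keeping the structures of the saddle point and of the minima on both sides as B3LYP-D3(BJ)/def2-SVP gave them, the barrier in electronic energy above the reactant at its lowest located minimum in the gas phase is 33.1 kcal/mol at B3LYP-D3(BJ)/def2-SVP, 31.2 kcal/mol at M06-2X/6-311+G(d,p), 39.8 kcal/mol at PBE0-D3(BJ)/def2-SVP and 31.1 kcal/mol at ωB97M-V/def2-TZVP. Two comparisons start from the method that produced the geometries. Set against B3LYP-D3(BJ)/def2-SVP, M06-2X/6-311+G(d,p)//B3LYP-D3(BJ)/def2-SVP lowers the barrier, counted from the reactant at its lowest located minimum, by 1.9 kcal/mol, both in electronic energy in the gas phase. Set against B3LYP-D3(BJ)/def2-SVP, PBE0-D3(BJ)/def2-SVP//B3LYP-D3(BJ)/def2-SVP raises the barrier, counted from the reactant at its lowest located minimum, by 6.7 kcal/mol, both in electronic energy in the gas phase.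

The step carries a 23.0 kcal/mol reaction energy in electronic energy between the minima at the two ends of the path at B3LYP-D3(BJ)/def2-SVP in the gas phase. The step also shows a 15.0 kcal/mol reaction energy in electronic energy between the minima at the two ends of the path at ωB97M-V/def2-TZVP//B3LYP-D3(BJ)/def2-SVP in the gas phase.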